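`C1C[C:5](=[CH2:9])[C:6](=[CH2:8])C1.c1coc([CH:7]=[S:2])n1`

The ring of atoms in which the bonds change runs through C9, C5, C6, C8, S2 and C7, and the reaction as drawn carries a label on each of them: `C1C[C:5](=[CH2:9])[C:6](=[CH2:8])C1.c1coc([CH:7]=[S:2])n1>>c1coc([C@@H:7]2[CH2:9][C:5]3=[C:6](CCC3)[CH2:8][S:2]2)n1`.

The step drawn here, read from left to right, is a hetero-Diels-Alder reaction of a diene with a thiocarbonyl compound.

What stands on each side? On the left is `[CH2:9]=[C:5]1CCC[C:6]1=[CH2:8]`, a cyclopentane ring with an exocyclic methylene on each of two neighbouring carbons: C9 on C5 and C8 on C6. Beside it is `[S:2]=[CH:7]c1ncco1`, a thioaldehyde in which C7 is double-bonded to S2. On the right is one molecule, `c1coc([C@@H:7]2[CH2:9][C:5]3=[C:6](CCC3)[CH2:8][S:2]2)n1`, in which a sulfur-containing ring of six atoms is fused to the five-membered carbon ring along C5-C6.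

Which bonds are new? Two bonds form: C9-C7 and C8-S2.

Which bonds are gone? No pair of atoms loses its bond outright. C7-S2 drops to a single bond, and so do C9-C5 and C6-C8, while C5-C6 rises to a double bond.

What sits at the reacting atoms? C9 and C8 are methylene ends, each with two hydrogens. S2 bears no substituent. C7 bears one hydrogen and the oxazole ring, joined through the ring carbon between its oxygen and its nitrogen. In the product, C7 is a stereocentre, drawn in one configuration.

What shape does the transition state have? It is endo, with the reacting atoms in a ring of six.

The level is B3LYP-D3(BJ)/def2-SVP in the gas phase, for geometries and harmonic frequencies too; throughout this class two molecules become one; both reaction energies are taken between the separate, relaxed molecules of the two sides, the reactant side's energy being taken off the product side's; 298.15 K, every species an ideal gas at 1 atm; the entropy term means minus the temperature times the entropy of the product side less that of the reactant side, so lost entropy shows as a plus.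

This step's reaction energy is -43.1 kcal/mol in electronic energy and -25.5 kcal/mol in free energy: a correction of +17.6 kcal/mol.

Two molecules end as one, so free motion has turned into vibration: the entropy term alone comes to +14.3 kcal/mol; the rest of the correction, +3.3 kcal/mol, is zero-point energy and thermal enthalpy.

Taking every class together, over 30,148 computed steps in which two molecules become one, none larger than 28 non-hydrogen atoms, the corrections centre on a median of +18.1 kcal/mol, with four in five between +16.0 kcal/mol and +19.8 kcal/mol; for a similar step of a class not counted here the rule by the count of molecules says: add 18.1 kcal/mol to its electronic reaction energy; margin 2.1 kcal/mol. The margin is too narrow for some kinds of joining, though, whose correction is only about 15 kcal/mol.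

Among 160 counted steps of this class the median correction is +17.9 kcal/mol; +16.9 kcal/mol to +18.9 kcal/mol holds four in five; this step's own correction lies inside that range.

The class's own rule puts the reaction energy in free energy of a further step of the class at its electronic reaction energy plus 17.9 kcal/mol, margin 1.0 kcal/mol (how far that range reaches from its median: at least four in five of the counted steps stay within that margin); what the margin covers is the correction's spread, not the error of a reaction energy.

For this step the estimate by the count of molecules is -25.0 kcal/mol, the computed value -25.5 kcal/mol: 0.5 kcal/mol away, inside the count's margin of 2.1 kcal/mol.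

The class's rule on this step: -43.1 kcal/mol plus 17.9 kcal/mol gives -25.2 kcal/mol, which lies 0.3 kcal/mol from the computed -25.5 kcal/mol, inside the class's margin of 1.0 kcal/mol; the nearer estimate is the class's.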